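Notes on one step, groups first: an acetyl group sits on the negatively charged end of the three-nitrogen chain, and an oxazole ring sits on the inner alkyne carbon: `CC(=O)[N-:1]/[N+:9](C)=[N:6]/C.c1coc([C:5]#[CH:4])n1>>CC(=O)[N:1]1[N:9](C)[N:6](C)[C:5](c2ncco2)=[CH:4]1`. In detail, N1 carries the acetyl group and the formal negative charge. N9 in the middle carries a methyl group and the formal positive charge. N6 carries a methyl group as well. On the other partner, C5 is bonded to the oxazole at the ring carbon between its oxygen and its nitrogen, and C4 is the terminal carbon with its hydrogen. N6-C5 forms and N1-C4 forms. N6-N9, double as drawn, drops to a single bond. C5-C4, triple as drawn, is a double bond in the product. The drawn product has a new five-membered ring of three nitrogens and two carbons, and it carries no formal charges.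

As drawn, from left to right, this step is a 1,3-dipolar cycloaddition of an azimine to an alkyne.

The forecaster reasoned that the dipole was high in energy and its highest occupied orbital high as well. It expected a low barrier from this. The acetyl group should damp that somewhat. The step should trade an alkyne pi bond and a weak nitrogen-nitrogen pi bond for two strong carbon-nitrogen sigma bonds. The forecaster judged the reaction strongly downhill on that trade.

So, how high is the barrier, and which barrier do I mean? Convention for what comes: barriers are counted from the separated molecules; unless something else is named they are given in electronic energy, in the gas phase, at ωB97M-V/def2-TZVP//B3LYP-D3(BJ)/def2-SVP. The calculation gives a barrier of 10.4 kcal/mol in electronic energy above the separated molecules at ωB97M-V/def2-TZVP//B3LYP-D3(BJ)/def2-SVP in the gas phase. The blind forecast of 13.0 kcal/mol for the barrier in electronic energy above the separated molecules at ωB97M-V/def2-TZVP//B3LYP-D3(BJ)/def2-SVP in the gas phase lies 2.6 kcal/mol over the calculated value.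

Every other barrier below belongs to the same saddle point, so now the corrections, one term at a time. Zero-point energy is the vibrational energy that a molecule keeps even in its lowest vibrational state. With that term included, the climb comes out as a barrier of 11.4 kcal/mol in electronic energy with zero-point energy above the separated molecules at ωB97M-V/def2-TZVP//B3LYP-D3(BJ)/def2-SVP in the gas phase. Next in line stands a barrier of 11.0 kcal/mol in enthalpy above the separated molecules at ωB97M-V/def2-TZVP//B3LYP-D3(BJ)/def2-SVP in the gas phase. The first free energy on my list is a barrier of 24.7 kcal/mol in free energy (harmonic, 1 atm) above the separated molecules at ωB97M-V/def2-TZVP//B3LYP-D3(BJ)/def2-SVP in the gas phase. A different treatment of the soft vibrations gives a barrier of 25.3 kcal/mol in free energy (low modes after Grimme, 1 atm) above the separated molecules at ωB97M-V/def2-TZVP//B3LYP-D3(BJ)/def2-SVP in the gas phase. Changing the standard state brings me to a barrier of 22.8 kcal/mol in free energy (harmonic, 1 M) above the separated molecules at ωB97M-V/def2-TZVP//B3LYP-D3(BJ)/def2-SVP in the gas phase. Both changes at once give a barrier of 23.4 kcal/mol in free energy (low modes after Grimme, 1 M) above the separated molecules at ωB97M-V/def2-TZVP//B3LYP-D3(BJ)/def2-SVP in the gas phase.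

Next question: from where is the count made? The calculation also has a barrier of 19.4 kcal/mol in electronic energy above the complex of the two partners at ωB97M-V/def2-TZVP//B3LYP-D3(BJ)/def2-SVP in the gas phase. The same start yields a barrier of 22.2 kcal/mol in free energy (harmonic, 1 M) above the complex of the two partners at ωB97M-V/def2-TZVP//B3LYP-D3(BJ)/def2-SVP in the gas phase.

Last question: where does the step lead? The path has a reaction energy in electronic energy between the minima at the two ends of the path at ωB97M-V/def2-TZVP//B3LYP-D3(BJ)/def2-SVP in the gas phase that comes to -57.6 kcal/mol. Its two ends also have a reaction energy in electronic energy between the minima at the two ends of the path at B3LYP-D3(BJ)/def2-SVP in the gas phase that comes to -57.6 kcal/mol. The two sides have a reaction energy in electronic energy between the separate, relaxed molecules of the two sides at ωB97M-V/def2-TZVP//B3LYP-D3(BJ)/def2-SVP in the gas phase that comes to -69.7 kcal/mol. The blind forecast of -48.0 kcal/mol for the reaction energy in electronic energy between the separate, relaxed molecules of the two sides at ωB97M-V/def2-TZVP//B3LYP-D3(BJ)/def2-SVP in the gas phase lies 21.7 kcal/mol over the calculated value.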